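In `CC[S@@:4](=O)[O:2][CH2:5][C:3]#[C:9]CC(=O)OC>>CC[S@@:4](=O)(=[O:2])[C:9](CC(=O)OC)=[C:3]=[CH2:5]`, the bond to be made is C9-S4 and the bond to be broken is C5-O2. The step drawn here, read from left to right, is a [2,3] rearrangement of a propargyl sulfinate to an allenyl sulfone. In the reactant, S4 carries an ethyl group, a doubly bonded oxygen and O2, and O2 links S4 to the methylene carbon C5. C5 is bonded to C3, and C3 is triply bonded to C9, which carries a methylene group leading to a methyl ester. In the product, S4 is a sulfone sulfur: it bears the ethyl group, two doubly bonded oxygens, one of them O2, and C9. C9 also bears the methylene group of the ester side chain and is doubly bonded to C3, and C3 is doubly bonded to C5, now a terminal methylene end. O2-S4 rises to a double bond and C3-C5 rises to a double bond, while C9-C3, triple in the reactant, is double in the product. The ring of the reacting atoms at the saddle point has five atoms. As its zero a barrier has the reactant at its lowest located minimum; all barriers rest on electronic energies from B3LYP-D3(BJ)/def2-SVP; the structures are the gas-phase ones throughout, and a solvent model is laid on them in single-point calculations. For this step the calculation gives a barrier of 32.9 kcal/mol in the gas phase and of 31.9 kcal/mol in a conductor-like polarizable continuum model of acetonitrile: the change of medium shifts the barrier by -1.0 kcal/mol. Among the steps counted for the class, 79 in all, the barrier shifts by a median of -1.9 kcal/mol, in eight of ten steps by -3.1 kcal/mol to -1.3 kcal/mol; this step is one of the counted; it lies above that span. For a further step that belongs to this class, the barrier in the conductor-like model of acetonitrile is estimated as the one in the gas phase less 1.9 kcal/mol; that estimate has a margin of 1.2 kcal/mol, the farthest that the span runs from its median; no error of a continuum model is in that margin, only the spread of the shift; at 1.2 kcal/mol the margin is over half of the median's 1.9 kcal/mol: the rule says which way the barrier shifts rather than how far. For the step at hand, 32.9 kcal/mol less 1.9 kcal/mol gives 31.0 kcal/mol, and the calculation in the conductor-like model of acetonitrile has 31.9 kcal/mol, a distance of 0.9 kcal/mol, inside the margin; with nothing taken off the gap would be 1.0 kcal/mol; the margin goes by the span's longer side, so a step past the end that lies nearer the median may still be inside it. Oxidised sulfur needs a larger basis than def2-SVP. With the geometries unchanged, a better level, ωB97M-V/def2-TZVP, gives this step a gas-phase barrier of 27.2 kcal/mol.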